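`FC(F)[N+:3]([B-:8](F)(F)[CH2:1][CH:6]=[CH2:9])=[CH2:4]`

Take the bonds C9-C4 and C1-B8 in `FC(F)[N+:3]([B-:8](F)(F)[CH2:1][CH:6]=[CH2:9])=[CH2:4]>>FC(F)[N:3]([B:8](F)F)[CH2:4][CH2:9][CH:6]=[CH2:1]`: C9-C4 has to be made, and C1-B8 has to be broken. The step drawn here, read from left to right, is a transfer of the allyl group from boron to the imine carbon within the adduct of an allylborane with an imine, over a ring of six, giving an aminoborane. What do you have on the left? One molecule, in which boron B8 carries a formal negative charge, nitrogen N3 carries a formal positive charge, and the two are bonded to each other. B8 also bears two fluorines and the allyl group, attached through its carbon C1; that chain runs on to C6 and, by a double bond, to the methylene end C9. N3 bears a difluoromethyl group and, by a double bond, the methylene carbon C4. Which other bonds change as drawn? N3-C4 drops to a single bond, C9-C6 drops to a single bond, and C6-C1 rises to a double bond. At the saddle point the reacting atoms B8, N3, C4, C9, C6 and C1 form a ring of six, in a boat. And what is new in the product, `[CH2:1]=[CH:6][CH2:9][CH2:4][N:3]([B:8](F)F)C(F)F`? The new C9-C4 bond ties the former imine carbon to the allyl chain, whose methylene end is now C1, and neither B8 nor N3 carries a formal charge; B8 now bears only its two fluorines and N3. Both barriers start from the reactant at its lowest located minimum; B3LYP-D3(BJ)/def2-SVP is the level of geometries, harmonic frequencies and energies alike; the gas is ideal, 1 atm, 298.15 K; in this class one molecule passes through the saddle point. To the electronic barrier are added the changes in zero-point energy and thermal enthalpy and the entropy term, which is minus the temperature times the change in entropy. This step shows 5.0 kcal/mol as electronic barrier and 7.2 kcal/mol in free energy, hence a correction of +2.2 kcal/mol. A median correction of +1.6 kcal/mol comes from 192 counted steps of the class; the range +1.0 kcal/mol to +2.4 kcal/mol covers four of five; the step told here lies inside that range. Add 1.6 kcal/mol to a further step's electronic barrier to estimate its barrier in free energy; of the class's counted steps at least four in five lay within the margin, 0.8 kcal/mol. For this step the sum is 6.6 kcal/mol, the computed barrier 7.2 kcal/mol: a gap of 0.6 kcal/mol, inside the margin.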